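Which way round does bromoacetylene add to this azomethine ylide, and can the calculation tell the two orientations apart?

Start with what the two paths share. Both begin from the same two molecules, the azomethine ylide `C/[N+:3]([CH2-:1])=[CH:7]/C` and the alkyne `Br[C:5]#[CH:6]`. In the ylide, N3 carries a methylene end, C1, and another carbon, C7, which bears a methyl group. In the alkyne, C5 carries the bromine and C6 carries a hydrogen. Each path joins the two carbon ends of the ylide to the two alkyne carbons, so a ring of five atoms closes with N3 in it. On each path, C7-N3 drops to a single bond, and the triple bond C5-C6 drops to a double bond inside the new ring.

The fork lies in which carbon meets which. Along the substituted carbon at unsubstituted carbon path, drawn as `C/[N+:3]([CH2-:1])=[CH:7]/C.Br[C:5]#[CH:6]>>C[N:3]1[CH2:1][C:5](Br)=[CH:6][C@H:7]1C`, C1-C5 forms and C7-C6 forms. The bromine-bearing carbon meets the methylene end here, and the ring comes out as `C[C@@H]1C=C(Br)CN1C`. Along the substituted carbon at substituted carbon path, drawn as `C/[N+:3]([CH2-:1])=[CH:7]/C.Br[C:5]#[CH:6]>>C[N:3]1[CH2:1][CH:6]=[C:5](Br)[C@H:7]1C`, C7-C5 forms and C1-C6 forms. Here the bromine-bearing carbon meets the methyl-bearing carbon, and the ring comes out as `C[C@@H]1C(Br)=CCN1C`. At the transition state of either path, the reacting atoms form a ring of five atoms.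

That leaves three open questions. How high is each barrier? Does either orientation stand apart from the other? And what do the two transition states look like when set side by side?

Now the energies, and the convention for reading them: unless the sentence names something else, read every energy as electronic energy at ωB97M-V/def2-TZVP on geometries from B3LYP-D3(BJ)/def2-SVP in the gas phase and every barrier as measured from the separated molecules. Take the two barriers at once. The barrier in electronic energy above the separated molecules at ωB97M-V/def2-TZVP//B3LYP-D3(BJ)/def2-SVP in the gas phase on the substituted carbon at unsubstituted carbon path, -0.1 kcal/mol, and that on the substituted carbon at substituted carbon path, -0.4 kcal/mol, are about the same. Set against each other, the barrier in electronic energy above the separated molecules at ωB97M-V/def2-TZVP//B3LYP-D3(BJ)/def2-SVP in the gas phase of the substituted carbon at substituted carbon path and that of the substituted carbon at unsubstituted carbon path lie 0.3 kcal/mol apart, which counts as about the same. On the orientation you asked about, the substituted carbon at substituted carbon path and the substituted carbon at unsubstituted carbon path lie too close to name a winner.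

Next come the transition states themselves, and the two forming bonds on each path are the place to look. For everything on bonds and atoms, the charges are IAO charges and the bond orders are of Wiberg's kind, in the IAO basis, at B3LYP-D3(BJ)/def2-SVP. Where along the path does each saddle point sit? In the calculation, the transition state is early in both paths. Has one new bond come further than its partner? At the transition state of the substituted carbon at unsubstituted carbon path, C1-C5 and C7-C6 are about equally far along, and this path has a synchronicity of 0.90 at the transition state of the substituted carbon at unsubstituted carbon path. On the rival path, at the transition state of the substituted carbon at substituted carbon path, C7-C5 and C1-C6 are about equally far along, and the structure has a synchronicity of 0.95 at the transition state of the substituted carbon at substituted carbon path. Now set the two paths beside each other: the two paths are about the same in the mean share of their change in bond order that the two forming bonds have made, the charge on C7 and the charge on C1, all at the transition state.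

What remains to compare are the two former alkyne carbons, which swap partners between the paths. The substituted carbon at unsubstituted carbon path has a charge of -0.20 e on C5 at the transition state of the substituted carbon at unsubstituted carbon path and a charge of -0.27 e on C6. The substituted carbon at substituted carbon path has a charge of -0.21 e on C5 at the transition state of the substituted carbon at substituted carbon path and a charge of -0.26 e on C6.

Where do the two paths end up? The reaction energy in electronic energy between the separate, relaxed molecules of the two sides at ωB97M-V/def2-TZVP//B3LYP-D3(BJ)/def2-SVP in the gas phase on the substituted carbon at unsubstituted carbon path, -92.8 kcal/mol, and that on the substituted carbon at substituted carbon path, -93.1 kcal/mol, are about the same.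

Finally, look at the same two barriers on the level used for the geometries: the barrier in electronic energy above the separated molecules at B3LYP-D3(BJ)/def2-SVP in the gas phase on the substituted carbon at unsubstituted carbon path, -2.7 kcal/mol, and that on the substituted carbon at substituted carbon path, -3.0 kcal/mol, are about the same.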